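Let us put the phenyl case on the board: `c1ccc([N+:4](=[CH2:3])[O-:6])cc1.FC(F)C[C:8]#[CH:2]>>FC(F)C[C:8]1=[CH:2][O:6][N:4](c2ccccc2)[CH2:3]1`. The two reactants are `[CH2:3]=[N+:4]([O-:6])c1ccccc1` and `[CH:2]#[C:8]CC(F)F`, and we start with what sits on their reacting atoms. C3 is a bare methylene end, double-bonded to N4. N4 carries the formal plus charge and O6 the formal minus charge, and N4 also carries the one group that we are going to vary. On the alkyne, C2 is the terminal carbon with its one hydrogen, and C8 bears a two-carbon chain ending in a carbon with two fluorines.

Two bonds form, C3-C8 and O6-C2, and the reacting atoms C3, N4, O6, C2 and C8 make a ring of five atoms at the transition state. In the drawn product C3-N4 drops to a single bond, C8 and C2 are joined by a double bond, and N4 stays bonded to O6.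

All of this is common to the four members. The alkyne is the same throughout. What differs sits directly on N4, the atom between C3 and O6. Here are the other three reactants: `[CH2:3]=[N+:4]([O-:6])CC(=O)OC`, `[CH2:3]=[N+:4]([O-:6])CC` and `[CH2:3]=[N+:4]([O-:6])C1CC1`. In the (methoxycarbonyl)methyl member N4 is bonded to a methylene that leads on to an ester group. In the ethyl member N4 is bonded to a methylene that leads on to a methyl group. In the cyclopropyl member N4 is bonded to a carbon of a three-membered ring, and in the phenyl member to a carbon of a six-membered ring. That gives us two pairs as drawn: ethyl and (methoxycarbonyl)methyl reach N4 through an open-chain methylene, phenyl and cyclopropyl through a ring carbon.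

Two questions are open for us. How high is the climb for each member? Which other quantity moves from member to member along with it?

For energies we need a convention: what follows is electronic energy at ωB97M-V/def2-TZVP on geometries from B3LYP-D3(BJ)/def2-SVP in the gas phase, with each barrier counted from the separated molecules, wherever nothing else is named. With that agreed, we write the four barriers on the board. In rising order of the barrier in electronic energy above the separated molecules at ωB97M-V/def2-TZVP//B3LYP-D3(BJ)/def2-SVP in the gas phase: the phenyl member, 10.3 kcal/mol, and the (methoxycarbonyl)methyl member, 10.9 kcal/mol, about the same; the ethyl member, 12.6 kcal/mol; the cyclopropyl member, 13.8 kcal/mol. Across the four we have a range of 3.5 kcal/mol between the lowest and the highest value of the barrier in electronic energy above the separated molecules at ωB97M-V/def2-TZVP//B3LYP-D3(BJ)/def2-SVP in the gas phase in the series.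

Now the reaction energies. In rising order of the reaction energy in electronic energy between the separate, relaxed molecules of the two sides at ωB97M-V/def2-TZVP//B3LYP-D3(BJ)/def2-SVP in the gas phase: the (methoxycarbonyl)methyl member, -54.7 kcal/mol; the phenyl member, -53.4 kcal/mol; the cyclopropyl member, -51.2 kcal/mol, and the ethyl member, -50.7 kcal/mol, about the same. Does the reaction energy go along with the barrier here? Among the four members, in every pair that differs in both, the lower barrier in electronic energy above the separated molecules at ωB97M-V/def2-TZVP//B3LYP-D3(BJ)/def2-SVP in the gas phase goes with the lower reaction energy between the separate, relaxed molecules of the two sides; in one further pair the barrier differs though the reaction energy does not.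

We turn now to the transition state itself. By bond order is meant the Wiberg bond order in the IAO basis, at B3LYP-D3(BJ)/def2-SVP. Where does the transition state stand on the path? The transition state is early in all four members.

Which of the two new bonds has come further, C3-C8 or O6-C2? We begin with the two members that have a ring carbon on N4. C3-C8 has covered 33% of the way to its product bond order at the transition state of the phenyl member, and O6-C2 has covered 27% of the way to its product bond order. C3-C8 has covered 37% of the way to its product bond order at the transition state of the cyclopropyl member, and O6-C2 has covered 30% of the way to its product bond order. The two members with an open-chain methylene on N4 come next. At the transition state of the ethyl member, C3-C8 and O6-C2 are about equally far along, and at the transition state of the (methoxycarbonyl)methyl member, C3-C8 and O6-C2 are about equally far along.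

How evenly do the two bonds change in each member? We write down a synchronicity of 0.91 at the transition state of the phenyl member and a synchronicity of 0.94 at the transition state of the (methoxycarbonyl)methyl member. Beside them go a synchronicity of 0.93 at the transition state of the ethyl member and a synchronicity of 0.90 at the transition state of the cyclopropyl member.

One more quantity remains for the board, a distance at the saddle point. How long is the forming bond between O6 and C2 in each member? In rising order of the length of O6-C2 at the transition state: the (methoxycarbonyl)methyl member, 2.11 Å, and the cyclopropyl member, 2.11 Å, and the ethyl member, 2.11 Å, about the same; the phenyl member, 2.15 Å.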